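`Fc1ccccc1[C:1]1=[C:2](C(F)(F)F)[CH2:8][N:5]=[N:4][CH2:6]1`

The question is which bonds change when this ring gives up its two nitrogen atoms, and how high the barrier of that step stands.

The reactant is a six-membered ring of four carbons and two nitrogens, with one carbon-carbon double bond, one nitrogen-nitrogen double bond and two methylene groups between them. C1 carries a phenyl ring with fluorine at the ortho position, and C2 carries the trifluoromethyl group. C1 and C2 are the two carbons of the ring double bond. C6 is bonded to C1 and N4, C8 is bonded to C2 and N5, and N4 and N5 are bonded to each other. Neither methylene carbon bears a substituent, and neither nitrogen does.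

The reaction as drawn is `Fc1ccccc1[C:1]1=[C:2](C(F)(F)F)[CH2:8][N:5]=[N:4][CH2:6]1>>Fc1ccccc1[C:1]([C:2](C(F)(F)F)=[CH2:8])=[CH2:6].[N:5]#[N:4]`.

Read from left to right, it removes the two nitrogen atoms as one molecule and leaves an open chain of four carbons: C6, C1, C2 and C8. Two bonds break, C8-N5 and C6-N4. No bond forms between atoms that were apart in the reactant. The remaining changes are changes of order: C8-C2 rises to a double bond, C1-C6 rises to a double bond, C2-C1 drops to a single bond, and N4-N5 rises to a triple bond. Every atom of the ring has at least one bond among these. The product diene `[CH2:6]=[C:1]([C:2](=[CH2:8])C(F)(F)F)c1ccccc1F` has methylene ends at C6 and C8, and it keeps the aryl group on C1 and the trifluoromethyl group on C2. The other product is dinitrogen, `N#N`. Each of the two breaking bonds joins a methylene carbon to a nitrogen. C6 stands next to the aryl-bearing C1 and C8 stands next to C2 with its trifluoromethyl group, so the two halves of the ring differ.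

What remains is the height of the barrier to breaking C8-N5 and C6-N4.

No structure was relaxed in a solvent: each number there rests on single points at the gas-phase geometries and is set against the gas phase; energies are electronic, at B3LYP-D3(BJ)/def2-SVP, the barrier counted from the minimum at the reactant end of the path; 0.5 kcal/mol or less counts as about the same.

For this step the calculation finds a barrier of 12.0 kcal/mol in the gas phase.

With the conductor-like model, acetonitrile raises the barrier by 1.1 kcal/mol; toluene raises it by 0.6 kcal/mol.

With SMD, acetonitrile raises the barrier by 1.9 kcal/mol; toluene raises it by 1.3 kcal/mol.

Between the conductor-like model and SMD the barrier differs most for acetonitrile: by 0.8 kcal/mol, SMD's being the higher.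

Charges are IAO charges.

The labelled atoms are the ring atoms of the reactant as drawn, carbons C1, C2, C6 and C8 and nitrogens N4 and N5: C8-N5 and C6-N4 break, C8-C2 and C1-C6 rise to double bonds, C2-C1 drops to a single bond, and N4-N5 rises to a triple bond.

At the transition state the labelled atoms bear about as much charge, signs aside, as at the reactant end of the path.

Take 100 steps computed alike whose labelled atoms bear about as much charge, signs aside, at the transition state: acetonitrile in the conductor-like model lowers the barrier in 46 of them, leaves it about the same in 36 and raises it in 18; this step is among the 18 with the higher barrier; in SMD acetonitrile raises this step's barrier.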